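On seeing `Cc1ccc([C:1](=O)[O:3]/[CH:6]=[N:5]/C)cc1>>Cc1ccc([C:1](=O)[N:5](C)[CH:6]=[O:3])cc1`, the forecaster thought of an acyl group moving from oxygen to nitrogen. As drawn, from left to right, this step is a Mumm rearrangement.

Before anything is estimated, what do the drawn structures fix? In the reactant, C1 carries the aryl ring and a carbonyl oxygen and is bonded to O3. O3 is bonded to C6, and C6 is joined by a double bond to N5, which bears a methyl group. In the product, N5 bears the methyl group, C1 and C6. So N5-C1 forms and O3-C1 breaks in the same step, C6-N5 drops to a single bond and C6-O3 rises to a double bond.

What route could join these changes? The forecaster pictured one concerted passage through a cyclic arrangement of C1, O3, C6 and N5. It reasoned that the lone pair on N5 would attack C1 while O3 departed from that carbon. How high should such a passage be? The forecaster argued that so small a cycle would cost energy. It reasoned that the push from nitrogen and the pull from the developing carbonyl at C6 would still keep the barrier below that of a simple bond homolysis. And the lengths of the two partial bonds? Both should be comparable at the transition state, with N5-C1 a little longer since it would still be forming. Where on the path should that structure lie? The forecaster judged that an exothermic step constrained by its small cycle should have a transition state roughly midway between reactant and product.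

Each of these claims needs its own number, so the bonds come one at a time. What happens to the bond that has to break? The path starts from an O3-C1 distance of 1.41 Å at the reactant end of the path and passes through an O3-C1 distance of 1.83 Å at the transition state. The forecast of 1.80 Å for O3-C1 turned out 0.03 Å too short, which counts as a hit.

What about the bond that has to form? The path ends at an N5-C1 distance of 1.42 Å at the product end of the path, and on its way it passes through an N5-C1 distance of 1.92 Å at the transition state. The forecast of 1.85 Å for N5-C1 turned out 0.07 Å too short, which counts as a hit.

Distances alone leave open how much bonding remains in the cycle, so a measure of bonding is needed. Bond orders are Wiberg bond orders in the IAO basis and charges are IAO charges, at B3LYP-D3(BJ)/def2-SVP. Around the migrating carbon, the calculation has an N5-C1 bond order of 0.41 at the transition state and an O3-C1 bond order of 0.44. On the far side of the cycle stand a C6-O3 bond order of 1.33 and a C6-N5 bond order of 1.60.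

What do the atoms carry as this happens? Oxygen shows -0.35 e on O3 at the reactant end of the path beside -0.44 e on O3 at the transition state. For the nitrogen, the pair is -0.32 e on N5 at the reactant end of the path and -0.27 e on N5 at the transition state. For the migrating carbon, the pair is 0.53 e on C1 at the reactant end of the path and 0.49 e on C1 at the transition state.

How far along the path does this structure stand? N5-C1 has covered 39% of the way to its product bond order. In the same structure, O3-C1 has covered 52% of the way to its product bond order. The two forming and breaking bonds have made 45% of their change in bond order on average. The blind forecast that the transition state would be central holds: the saddle point is central.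

That leaves the energy, and the terms of the count must be fixed before any figure is trusted: unless something else is named, barriers are counted from the minimum at the reactant end of the path and given in electronic energy, in the gas phase, at ωB97M-V/def2-TZVP//B3LYP-D3(BJ)/def2-SVP. Over the whole step, the calculation places a reaction energy of -15.0 kcal/mol in electronic energy between the minima at the two ends of the path at ωB97M-V/def2-TZVP//B3LYP-D3(BJ)/def2-SVP in the gas phase.

What does a surrounding medium do to the climb? At B3LYP-D3(BJ)/def2-SVP, in electronic energy, the SMD (solvation model based on density) continuum model of acetonitrile in place of the gas phase moves the barrier, counted from the minimum at the reactant end of the path, by 0.5 kcal/mol: the two values count as about the same. Next, at B3LYP-D3(BJ)/def2-SVP, in electronic energy, the SMD (solvation model based on density) continuum model of toluene in place of the gas phase moves the barrier, counted from the minimum at the reactant end of the path, by 0.8 kcal/mol: the two values count as about the same.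

How much does the height of the saddle point depend on the method chosen? Level after level on the same structures (the saddle point and the minima on both sides, from B3LYP-D3(BJ)/def2-SVP), the barrier in electronic energy above the minimum at the reactant end of the path in the gas phase reads 21.1 kcal/mol at B3LYP-D3(BJ)/def2-SVP, 20.7 kcal/mol at B3LYP-D3(BJ)/def2-TZVP, 20.6 kcal/mol at PBE0-D3(BJ)/def2-TZVP, 23.4 kcal/mol at ωB97X-D/def2-SVP and 23.1 kcal/mol at ωB97M-V/def2-TZVP. The blind forecast of 28.0 kcal/mol for the barrier in electronic energy above the minimum at the reactant end of the path at ωB97M-V/def2-TZVP//B3LYP-D3(BJ)/def2-SVP in the gas phase turned out 4.9 kcal/mol too high.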